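`[CH2:1]=[S+:8][O-:3].O=C/[CH:4]=[CH:6]/c1ccco1`

Are C1-C4 and O3-C6 the bonds you have to make here, and what has to break? Read it off the reaction: `[CH2:1]=[S+:8][O-:3].O=C/[CH:4]=[CH:6]/c1ccco1>>O=C[C@H:4]1[CH2:1][S:8][O:3][C@@H:6]1c1ccco1`. As drawn, from left to right, this step is a 1,3-dipolar cycloaddition of a sulfine (a thiocarbonyl oxide) to an alkene.

What do you have on the left? One molecule is small: a methylene carbon, C1, is double-bonded to a sulfur, S8, that carries a positive formal charge, and on S8 sits an oxygen, O3, with a negative formal charge. The other molecule is an alkene, with its double bond between C4 and C6, drawn trans. C4 carries a formyl group and one hydrogen; C6 carries a furan ring, through the ring carbon next to the furan oxygen, and one hydrogen.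

And on the right? You have one molecule, with a five-membered ring and no formal charges. Going round it, you meet C1, S8, O3, C6 and C4. Yes, two bonds form: C1-C4 joins the methylene end to the formyl-bearing carbon, and O3-C6 joins the oxygen to the furan-bearing carbon. What breaks? No atom leaves its partner. C1-S8 drops to a single bond, and C4-C6 drops to a single bond. C4 and C6 are both stereocentres in the product.

Electronic energies in the gas phase are used throughout; one set of geometries, optimised at B3LYP-D3(BJ)/def2-SVP, serves both levels; a reaction energy is the difference between the separate, relaxed molecules of the two sides. The reaction energy of this step is -34.7 kcal/mol at B3LYP-D3(BJ)/def2-SVP, -15.8 kcal/mol at B3LYP-D3(BJ)/def2-TZVP: the reaction energy shifts by +18.9 kcal/mol. For this class (512 counted steps), shifts run from +17.3 kcal/mol to +19.8 kcal/mol in eight cases of ten, with a median of +18.3 kcal/mol; among those counted, this step lies inside that span. For a further step in this class, the estimate of the reaction energy at B3LYP-D3(BJ)/def2-TZVP is the value at B3LYP-D3(BJ)/def2-SVP plus 18.3 kcal/mol, give or take 1.5 kcal/mol, as far as that span reaches from the median; what the margin covers is the shift's spread among the counted steps, not the error of either level. For this step the rule yields -34.7 kcal/mol plus 18.3 kcal/mol, that is -16.4 kcal/mol, against -15.8 kcal/mol at B3LYP-D3(BJ)/def2-TZVP; 0.6 kcal/mol apart, inside the margin. B3LYP-D3(BJ)/def2-TZVP puts this step's reaction energy too high: on the same geometries ωB97M-V/def2-TZVP gives -28.2 kcal/mol.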